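Take the groups on the reacting atoms just as you find them drawn: `O=[c:9]1[o:7][c:5](-c2ccc(Cc3ccccc3)s2)[n:8][s:6]1>>O=[C:9]=[O:7].c1ccc(Cc2ccc([C:5]#[N+:8][S-:6])s2)cc1`. As drawn, from left to right, this step is a loss of carbon dioxide from a 1,3,4-oxathiazol-2-one to a nitrile sulfide. What does C5 carry? A thiophene ring, joined through the carbon next to the thiophene sulfur. The other carbon next to that sulfur bears a methylene group, and the methylene group bears a phenyl ring. These outer atoms have no labels, and none of their bonds changes. What does C9 carry? An exocyclic carbonyl oxygen, with O7 and S6 as its two ring neighbours. O7 has two neighbours, C9 and C5, and S6 has two as well, C9 and N8. The heterocycle has five ring atoms: C5, N8, S6, C9 and O7, in that order round the ring.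

Which bonds have to change? Two bonds break, C5-O7 and S6-C9, and each of them is a ring bond. The bond between nitrogen and sulfur stays in place, and that is what keeps S6 on the organic fragment. What leaves? C9 departs with O7 and the carbonyl oxygen, and C9-O7 rises to a double bond, so C9 is now the central carbon of carbon dioxide. What stays behind? A linear-drawn chain of C5, N8 and S6 on the thiophene ring: C5-N8 is a triple bond in the drawn product, N8 bears a formal positive charge, and S6 is a terminal sulfur with a formal negative charge.

The geometries come from B3LYP-D3(BJ)/def2-SVP; the barriers, electronic energies in the gas phase, count from the reactant at its lowest located minimum. At B3LYP-D3(BJ)/def2-SVP this step's barrier is 33.5 kcal/mol, at ωB97M-V/def2-TZVP 41.4 kcal/mol: a move by +7.9 kcal/mol. That move has a median of +7.5 kcal/mol in its class (97 steps computed alike) and runs from +6.5 kcal/mol to +8.0 kcal/mol in eight of ten: this step lies inside that span. In eight of ten or more of these steps the class's median, added to the barrier at B3LYP-D3(BJ)/def2-SVP, gave the barrier at ωB97M-V/def2-TZVP to within 1.0 kcal/mol: on a next step of the class computed alike allow for that much. Held against this step: the sum, 41.0 kcal/mol, lies 0.4 kcal/mol from the barrier at ωB97M-V/def2-TZVP, 41.4 kcal/mol: inside the allowance.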